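`COC(=O)[C@H]1[C@H](C(F)(F)F)[C@H:6]2[CH:1]=[N:2][C@@H:4]1[N:5]=[N:9]2`

A: Start with the drawn structure. C6 is bonded to the ring carbon that bears the trifluoromethyl group, and C4 is bonded to the ring carbon that bears the ester group. C1 and N2 form an imine link between C6 and C4, and N5 and N9 form an azo bridge across the same two atoms.

B: Write out the whole step.

A: The step is `COC(=O)[C@H]1[C@H](C(F)(F)F)[C@H:6]2[CH:1]=[N:2][C@@H:4]1[N:5]=[N:9]2>>COC(=O)[C@H]1[C@H](C(F)(F)F)[CH:6]=[CH:1][N:2]=[CH:4]1.[N:9]#[N:5]`.

B: What kind of step is it?

A: The step drawn here, read from left to right, is a retro-Diels-Alder loss of dinitrogen from the bicyclic adduct of an azine and an alkene.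

B: Which bonds change?

A: C6-N9 and N5-C4 break. N9-N5 becomes the triple bond of dinitrogen, C6-C1 and C4-N2 rise to double bonds, and N2-C1 drops to a single bond.

B: What would one expect from the structures alone?

A: The forecaster reasoned that the cost would lie in stretching two carbon-nitrogen bonds before the triple bond had formed. It expected the opening of the bicyclic cage to lower that cost. It reasoned that a new pi bond conjugated with the imine would lower the cost somewhat too.

B: And the energy of the whole step?

A: The forecaster expected the triple bond of dinitrogen to act as an energy sink. It thought the opening of the cage would add to that. It expected no extra bonus from the product ring. One would expect a strongly downhill step on this reasoning.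

B: Then how high is the climb?

A: What follows is electronic energy at ωB97M-V/def2-TZVP on geometries from B3LYP-D3(BJ)/def2-SVP in the gas phase, with each barrier counted from the reactant at its lowest located minimum, wherever nothing else is named. The calculation finds an 11.4 kcal/mol barrier above the reactant at its lowest located minimum, in electronic energy at ωB97M-V/def2-TZVP//B3LYP-D3(BJ)/def2-SVP in the gas phase. The blind forecast of 33.0 kcal/mol for the barrier in electronic energy above the reactant at its lowest located minimum at ωB97M-V/def2-TZVP//B3LYP-D3(BJ)/def2-SVP in the gas phase turned out 21.6 kcal/mol too high.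

B: What do other levels give for the same geometries?

A: One set of structures, the saddle point and the minima on both sides as optimised at B3LYP-D3(BJ)/def2-SVP, gives a barrier in electronic energy above the reactant at its lowest located minimum in the gas phase of 7.7 kcal/mol at B3LYP-D3(BJ)/def2-SVP, 7.2 kcal/mol at B3LYP/6-31G(d), 7.5 kcal/mol at B3LYP-D3(BJ)/6-31G(d), 11.6 kcal/mol at ωB97X-D/def2-TZVP and 11.4 kcal/mol at ωB97M-V/def2-TZVP.

B: Take them one at a time against the geometry's own level.

A: Going from B3LYP-D3(BJ)/def2-SVP to B3LYP/6-31G(d)//B3LYP-D3(BJ)/def2-SVP, in electronic energy in the gas phase, moves the barrier, counted from the reactant at its lowest located minimum, by 0.5 kcal/mol: the two values count as about the same.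

B: The next one?

A: Going from B3LYP-D3(BJ)/def2-SVP to B3LYP-D3(BJ)/6-31G(d)//B3LYP-D3(BJ)/def2-SVP, in electronic energy in the gas phase, moves the barrier, counted from the reactant at its lowest located minimum, by 0.2 kcal/mol: the two values count as about the same.

B: And the last comparison?

A: Going from B3LYP-D3(BJ)/def2-SVP to ωB97X-D/def2-TZVP//B3LYP-D3(BJ)/def2-SVP, in electronic energy in the gas phase, raises the barrier, counted from the reactant at its lowest located minimum, by 3.9 kcal/mol.

B: Where does the step lead?

A: The path ends with a -36.0 kcal/mol reaction energy between the minima at the two ends of the path, in electronic energy at ωB97M-V/def2-TZVP//B3LYP-D3(BJ)/def2-SVP in the gas phase. The geometry's own level gives a -34.2 kcal/mol reaction energy between the minima at the two ends of the path, in electronic energy at B3LYP-D3(BJ)/def2-SVP in the gas phase. The calculation also has a -34.3 kcal/mol reaction energy between the separate, relaxed molecules of the two sides, in electronic energy at ωB97M-V/def2-TZVP//B3LYP-D3(BJ)/def2-SVP in the gas phase. The blind forecast of -55.0 kcal/mol for the reaction energy in electronic energy between the separate, relaxed molecules of the two sides at ωB97M-V/def2-TZVP//B3LYP-D3(BJ)/def2-SVP in the gas phase turned out 20.7 kcal/mol too low.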